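We stand at the reactant end of the path, and every bond on the board is the bond as drawn on the left: `COC/[CH:5]=[N+:1]1\CCC(=O)[N-:4]1.N#CC[N:7]=[CH2:2]>>COC[C@H:5]1[N:1]2CCC(=O)[N:4]2[CH2:2][N:7]1CC#N`. As drawn, from left to right, this step is a 1,3-dipolar cycloaddition of an azomethine imine to an imine.

Let us read the two partners one at a time. The dipole is `COC/[CH:5]=[N+:1]1\CCC(=O)[N-:4]1`. Its ring has five members: two nitrogens, two methylene groups and a carbonyl carbon. N1 and N4 are bonded to each other. N1 carries the formal positive charge and a double bond out of the ring to C5, and C5 bears one hydrogen and the methoxymethyl group. N4, next to the carbonyl carbon, carries the formal negative charge. The imine is `N#CC[N:7]=[CH2:2]`: a methylene end, C2, doubly bonded to N7, and N7 carries the cyanomethyl group.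

Now we compare the two sides of the arrow. C5-N7 forms and N4-C2 forms. C5-N1 drops to a single bond, and N7-C2 drops to a single bond. The drawn product is `COC[C@@H:5]1[N:7](CC#N)[CH2:2][N:4]2C(=O)CC[N:1]12`, with two five-membered rings that share the nitrogen-nitrogen bond. In it C5 is bonded to N1 and N7, C2 is bonded to N7 and N4, and neither N1 nor N4 carries a formal charge. The cyano group, the carbonyl group and the methoxymethyl group are drawn alike on both sides.

We need our conventions on the board before we walk the path. The level is B3LYP-D3(BJ)/def2-SVP in the gas phase, the energies are given in electronic energy and a barrier is counted from the complex of the two partners, unless something else is named. The bond orders are of Wiberg's kind, in the IAO basis.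

We put our eye on the pairs C5 and N7, N4 and C2. Once 2% of the stretch of the path in which the bonds change lies behind, the electronic energy at B3LYP-D3(BJ)/def2-SVP in the gas phase has come to 4.5 kcal/mol above the complex of the two partners; C5-N7 measures 2.94 Å (bond order 0.03), N4-C2 measures 2.56 Å (0.08).

Where does the transition state lie? The transition state comes at 64% of the stretch of the path in which the bonds change. We read the same pairs of atoms there, C5 with N7 and N4 with C2. Once 64% of the stretch of the path in which the bonds change lies behind, the electronic energy at B3LYP-D3(BJ)/def2-SVP in the gas phase has come to 15.2 kcal/mol above the complex of the two partners; C5-N7 measures 2.17 Å (bond order 0.33), N4-C2 measures 1.88 Å (0.51). The path in this calculation is the endo one: the cyanomethyl group on N7 points to the side of N1, the dipole's middle atom.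

How high is the climb? The calculation puts it at a barrier of 15.2 kcal/mol at B3LYP-D3(BJ)/def2-SVP in the gas phase, in electronic energy, above the complex of the two partners. Next to it stands a barrier of 17.9 kcal/mol at ωB97M-V/def2-TZVP//B3LYP-D3(BJ)/def2-SVP in the gas phase, in electronic energy, above the complex of the two partners.

Is the transition state early, central or late? At the transition state the two forming bonds stand, on average, at 43% of their change in bond order; under 40% counts as early and over 60% as late, so it is central; the per cent of the stretch measures something else, the place on the way. The path runs in one stage.

The point at 64% of the stretch of the path in which the bonds change is not the path's end: its energy stands 30.9 kcal/mol above the minimum at the product end of the path. The whole step comes out with a reaction energy of -15.7 kcal/mol at B3LYP-D3(BJ)/def2-SVP in the gas phase, in electronic energy, between the minima at the two ends of the path.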